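Student: How can I get a first idea of the barrier of this rearrangement before anything has been worked out for it?

Tutor: Begin with the bonds. In the reactant `[H]/N=[CH:7]\[O:3][N:4](C)C` the carbon C7 is tied to the oxygen O3, and O3 is tied to the nitrogen N4, which carries two methyl groups. In the product `[H]/N=[CH:7]\[N+:4](C)(C)[O-:3]` C7 sits on N4 instead. N4 now has four neighbours and a formal positive charge, and O3, bound to N4 alone, has a formal negative charge. So N4-C7 forms and C7-O3 breaks, while the link between O3 and N4 is drawn on both sides of the arrow. The three reacting atoms C7, O3 and N4 form a ring of three atoms at the transition state. Which other reactions change the same bonds?

The class is defined by the bonds that form and break (N4-C7 forms, and C7-O3 breaks), by one reactant molecule and by the RGD1 data set, computed anew at B3LYP-D3(BJ)/def2-SVP; nothing else is shared by rule. The numbers of the class are counted over the 32 reactions of this class from the RGD1 data set that we have computed anew, each with a path of our own that joins its two ends.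

Take the geometry of the saddle point next, and leave the energies until that is done. How long can the two changing bonds get among these transition states? The upper end of the spread is marked by a 90th-percentile N4-C7 length of 1.98 Å at the transition states of the class and a 90th-percentile C7-O3 length of 2.04 Å. What does that collection say about our own case when our case is kept out of the count? For the new bond, the class card's estimate of 1.71 Å for N4-C7 at the transition state, made without this reaction, came out 0.13 Å too long. For the bond that is given up, the class card's estimate of 1.80 Å for C7-O3 at the transition state, made without this reaction, came out 0.09 Å too long. The optimised saddle point of this reaction itself has lengths of 1.58 Å for N4-C7 and 1.71 Å for C7-O3 at the transition state. On where that point lies along the path, this is a late transition state.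

Now to the heights. A word on conventions is needed here: energies are given in electronic energy at ωB97M-V/def2-TZVP//B3LYP-D3(BJ)/def2-SVP in the gas phase, unless something else is named, and a barrier is counted from the minimum at the reactant end of the path. The anchor is the middle value of the collection, a median barrier of the class of 52.5 kcal/mol in electronic energy above the minimum at the reactant end of the path. Toward the top of the spread stands a 90th-percentile barrier of the class of 74.7 kcal/mol. A median is not this reaction's barrier. How did the card do for this reaction? Here the class card's estimate of 52.6 kcal/mol for the barrier in electronic energy above the minimum at the reactant end of the path at ωB97M-V/def2-TZVP//B3LYP-D3(BJ)/def2-SVP in the gas phase, made without this reaction, came out 11.0 kcal/mol too high. How good is such an estimate across the collection? The test of the card against itself yields a mean absolute error of 7.2 kcal/mol for the card's own estimate of the barrier in electronic energy (the median of the other members), each member left out in turn, and for 28% of the members the left-out estimate lies within two kcal/mol of the calculated barrier.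

What about the energy difference between the two ends of the path? The collection has a median reaction energy of the class of 21.4 kcal/mol in electronic energy. For our rearrangement the calculation finds a reaction energy of 26.0 kcal/mol in electronic energy between the minima at the two ends of the path at ωB97M-V/def2-TZVP//B3LYP-D3(BJ)/def2-SVP in the gas phase. The climb from the reactant to the three-atom ring comes out as a barrier of 41.6 kcal/mol in electronic energy above the minimum at the reactant end of the path at ωB97M-V/def2-TZVP//B3LYP-D3(BJ)/def2-SVP in the gas phase.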